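The ring in which the bonds change has five atoms, and they can be read off the reaction as drawn: `FC(F)(F)c1ccc(/[CH:1]=[S+:3]/[O-:4])cc1.FC(F)(F)[C:8]#[CH:2]>>FC(F)(F)c1ccc([C@@H:1]2[S:3][O:4][C:8](C(F)(F)F)=[CH:2]2)cc1`. As drawn, from left to right, this step is a 1,3-dipolar cycloaddition of a sulfine (a thiocarbonyl oxide) to an alkyne.

In the sulfine, C1 carries a benzene ring with a trifluoromethyl group at its far end and is double-bonded to S3. S3 in turn carries O4, with a formal positive charge on sulfur and a formal negative charge on oxygen. In the alkyne, C8 carries a trifluoromethyl group, C2 carries a hydrogen, and a triple bond joins the two. Two new bonds close the ring: C1-C2 forms and O4-C8 forms. C1-S3 drops to a single bond and C2-C8 drops to a double bond. The drawn product is a ring of five atoms in which sulfur stays bonded to oxygen and a carbon-carbon double bond remains.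

How high is the saddle point between these structures? And does the word barrier stand for one number or for several?

A height needs a stated convention: here, energies are given in electronic energy at ωB97M-V/def2-TZVP//B3LYP-D3(BJ)/def2-SVP in the gas phase, unless something else is named, and a barrier is counted from the separated molecules. The calculation finds a 17.4 kcal/mol barrier in electronic energy above the separated molecules at ωB97M-V/def2-TZVP//B3LYP-D3(BJ)/def2-SVP in the gas phase.

What happens to that height once the molecules vibrate? Zero-point energy is the vibrational energy that a molecule keeps even in its lowest quantum state. With that term, the step has an 18.2 kcal/mol barrier in electronic energy with zero-point energy above the separated molecules at ωB97M-V/def2-TZVP//B3LYP-D3(BJ)/def2-SVP in the gas phase. Going from electronic energy to electronic energy with zero-point energy at B3LYP-D3(BJ)/def2-SVP in the gas phase moves the barrier, counted from the separated molecules, by 0.8 kcal/mol, which counts as about the same.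

Enthalpy is the next kind of energy to ask about. For this step it comes to a 17.8 kcal/mol barrier in enthalpy above the separated molecules at ωB97M-V/def2-TZVP//B3LYP-D3(BJ)/def2-SVP in the gas phase. Going from electronic energy to enthalpy at B3LYP-D3(BJ)/def2-SVP in the gas phase moves the barrier, counted from the separated molecules, by 0.4 kcal/mol, which counts as about the same.

How far does the barrier move in free energy? The harmonic treatment yields a 30.8 kcal/mol barrier in free energy (harmonic, 1 atm) above the separated molecules at ωB97M-V/def2-TZVP//B3LYP-D3(BJ)/def2-SVP in the gas phase. Going from electronic energy to free energy (harmonic, 1 atm) at B3LYP-D3(BJ)/def2-SVP in the gas phase raises the barrier, counted from the separated molecules, by 13.4 kcal/mol.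

What does the treatment of the low modes change? Handling them after Grimme yields a 31.8 kcal/mol barrier in free energy (low modes after Grimme, 1 atm) above the separated molecules at ωB97M-V/def2-TZVP//B3LYP-D3(BJ)/def2-SVP in the gas phase. Going from electronic energy to free energy (low modes after Grimme, 1 atm) at B3LYP-D3(BJ)/def2-SVP in the gas phase raises the barrier, counted from the separated molecules, by 14.4 kcal/mol.

One choice remains, the standard state, and it applies to both treatments of the vibrations. The harmonic free energy now stands at a 28.9 kcal/mol barrier in free energy (harmonic, 1 M) above the separated molecules at ωB97M-V/def2-TZVP//B3LYP-D3(BJ)/def2-SVP in the gas phase. Going from electronic energy to free energy (harmonic, 1 M) at B3LYP-D3(BJ)/def2-SVP in the gas phase raises the barrier, counted from the separated molecules, by 11.5 kcal/mol. With the low modes after Grimme, the step has a 29.9 kcal/mol barrier in free energy (low modes after Grimme, 1 M) above the separated molecules at ωB97M-V/def2-TZVP//B3LYP-D3(BJ)/def2-SVP in the gas phase. Going from electronic energy to free energy (low modes after Grimme, 1 M) at B3LYP-D3(BJ)/def2-SVP in the gas phase raises the barrier, counted from the separated molecules, by 12.5 kcal/mol.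

Where does the step lead once the ring has closed? The step has a reaction energy in electronic energy between the minima at the two ends of the path at ωB97M-V/def2-TZVP//B3LYP-D3(BJ)/def2-SVP in the gas phase that comes to -53.9 kcal/mol. The path shows a reaction energy in electronic energy between the minima at the two ends of the path at B3LYP-D3(BJ)/def2-SVP in the gas phase that comes to -61.3 kcal/mol.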